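Whoever reasons about this case blind has the structures, the bonds that change, the level and the medium, and no number from any calculation. Such a reader lacks every energy, every length at the saddle point and every bond order. The reaction as drawn is `C=C/C=C/[c:6]1o[cH:7][cH:2][cH:3]1.C1COC([CH:9]=[O:5])O1>>C=C/C=C/[C@@:6]12O[C@@H:7]([CH:2]=[CH:3]1)[O:5][C@@H:9]2C1OCCO1`. The step drawn here, read from left to right, is a hetero-Diels-Alder reaction of a diene with a heterodienophile. Partner A is `C=C/C=C/[c:6]1[cH:3][cH:2][cH:7]o1`, which bears C2, C3, C6 and C7, and partner B is `[O:5]=[CH:9]C1OCCO1`, which bears O5 and C9.

The drawing itself settles a good deal. The five-membered ring of partner A has its ring oxygen between C6 and C7, and a dienyl chain sits on C6. In partner B, C9 is doubly bound to O5 and carries a five-membered ring with two oxygens. Two new bonds, C6-C9 and C7-O5, close a six-membered ring, and the old ring oxygen stays as a bridge between C6 and C7. In the drawing C3-C2 rises to a double bond, C6-C3 drops to a single bond, C2-C7 drops to a single bond and C9-O5 drops to a single bond. The path treated here is the exo one, and this discussion concerns that path alone.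

The forecaster reasoned that the ring of partner A would have to surrender its stabilisation. It reasoned that an aldehyde carbonyl should be a poor partner for a carbon diene in the absence of an acid activator. The forecaster expected the product to release little energy and perhaps to lie uphill of the reactants. The forecaster judged that the dienyl group on C6 and the acetal group on C9 would offset these costs only in part. The forecaster reasoned from these costs to a figure for the barrier. On the geometry, the forecaster reasoned that a large orbital coefficient at C9 and a nucleophilic C6 would make C6-C9 the shorter of the two new bonds at the saddle point. The forecaster assumed that the groups on C6 and C9 would stretch that bond slightly. C7-O5 was expected to be considerably longer. The forecaster concluded that a step releasing little energy, with its two new bonds unevenly developed, should have a central transition state.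

Now to the calculation, where unless the sentence names something else, read every energy as electronic energy with zero-point energy at ωB97X-D/def2-TZVP on geometries from B3LYP-D3(BJ)/def2-SVP in the gas phase and every barrier as measured from the separated molecules. The drawn step carries a 10.2 kcal/mol reaction energy between the separate, relaxed molecules of the two sides, in electronic energy with zero-point energy at ωB97X-D/def2-TZVP//B3LYP-D3(BJ)/def2-SVP in the gas phase. The cost of reaching the saddle point can be divided between the two molecules and their contact: the 33.3 kcal/mol of electronic energy to distort partner A, the 19.8 kcal/mol of electronic energy to distort partner B and the electronic interaction energy of -30.7 kcal/mol between them add up to the barrier of 22.4 kcal/mol in electronic energy above the separated molecules at B3LYP-D3(BJ)/def2-SVP in the gas phase. Between the partners, the electronic distortion energy of partner B at B3LYP-D3(BJ)/def2-SVP in the gas phase, 19.8 kcal/mol, is smaller than that of partner A, 33.3 kcal/mol. The barrier of the step, in the energy that this discussion takes as its reference, comes out as a 28.1 kcal/mol barrier above the separated molecules, in electronic energy with zero-point energy at ωB97X-D/def2-TZVP//B3LYP-D3(BJ)/def2-SVP in the gas phase. The blind forecast of 31.0 kcal/mol for the barrier in electronic energy with zero-point energy above the separated molecules at ωB97X-D/def2-TZVP//B3LYP-D3(BJ)/def2-SVP in the gas phase was 2.9 kcal/mol too high.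

The geometry of the saddle point comes next. The optimised structure places C6-C9 at 1.89 Å at the transition state. The forecast of 2.05 Å for C6-C9 was 0.16 Å too long. The other new bond stands with C7-O5 at 1.93 Å. The forecast of 2.32 Å for C7-O5 was 0.39 Å too long. For comparison, the path ends with C6-C9 at 1.59 Å at the product end of the path and C7-O5 at 1.45 Å.

Lengths alone leave open how far the electrons have moved, and a second measure is needed for that. The charges are IAO charges and the bond orders are of Wiberg's kind, in the IAO basis, at B3LYP-D3(BJ)/def2-SVP. The saddle point has a C6-C9 bond order of 0.57 at the transition state and a C7-O5 bond order of 0.41. Within the old ring of partner A the same structure has a C3-C2 bond order of 1.66, a C6-C3 bond order of 1.13 and a C2-C7 bond order of 1.20. The carbonyl of partner B stands with a C9-O5 bond order of 1.31. Along the path the bonds change in one stage. C6-C9 has made 62% of its change in bond order at the transition state, and C7-O5 has made 45% of its change in bond order. On average the two forming bonds stand at 54% of their change in bond order. The blind forecast that the transition state would be central holds: this is a central transition state.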